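What changes, bond by bond, in the step `C/[N:3]=[C:6](\c1cccnc1)[N-:5][N+:7]#[C:9]c1ccccc1>>C[n:3]1[c:6](-c2cccnc2)[n:5][n:7][c:9]1-c1ccccc1`, how high is its barrier and where does the step end?

C9 carries the phenyl group and is triple-bonded to N7, which bears the formal positive charge. N7 is bonded to N5, which bears the formal negative charge. N5 is bonded to C6, which carries the pyridine ring, and C6 is double-bonded to N3, which carries the methyl group. As drawn, from left to right, this step is a ring closure of an N-imidoyl nitrile imine to a 4H-1,2,4-triazole. The one bond that forms is C9-N3, and no bond breaks. The new ring of the product has five members. In a Kekulé drawing of the product, C6-N3 drops to a single bond and N5-C6 rises to a double bond, while C9-N7 goes from a triple to a double bond.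

Three questions are open. How far has the new bond come at the transition state? What bond orders do the three neighbouring bonds have there? Do the charges on the two atoms being joined shift on the way?

By bond order is meant the Wiberg bond order in the IAO basis, by charge the IAO charge, at B3LYP-D3(BJ)/def2-SVP. The optimised saddle point has C9-N3 measuring 2.51 Å at the transition state, and the ring closes with C9-N3 measuring 1.38 Å at the product end of the path. The calculation places a C9-N3 bond order of 0.17 at the transition state on this contact, and C9-N3 stands at 11% of its change in bond order. Around the chain, the saddle point has an N5-C6 bond order of 1.13, a C6-N3 bond order of 1.70 and a C9-N7 bond order of 2.21. The transition state is early.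

Now the two atoms being joined. At the start of the path, the calculation assigns a charge of 0.09 e on C9 at the reactant end of the path, and N3 has a charge of -0.36 e on N3. At the saddle point, the same two atoms have a charge of 0.14 e on C9 at the transition state and a charge of -0.34 e on N3.

What remains is the energy of the step. Energies are given in electronic energy at ωB97M-V/def2-TZVP//B3LYP-D3(BJ)/def2-SVP in the gas phase and a barrier is counted from the reactant at its lowest located minimum, unless something else is named. The climb comes out as a 3.8 kcal/mol barrier at ωB97M-V/def2-TZVP//B3LYP-D3(BJ)/def2-SVP in the gas phase, in electronic energy, above the reactant at its lowest located minimum. The step ends in the triazole product with a -63.8 kcal/mol reaction energy at ωB97M-V/def2-TZVP//B3LYP-D3(BJ)/def2-SVP in the gas phase, in electronic energy, between the reactant and the product, each at its lowest located minimum.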